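The question is how the reaction `CC(=O)/[CH:1]=[N+:8](/C)[O-:2].c1coc(C[C:6]#[CH:7])n1>>CC(=O)[C@@H:1]1[N:8](C)[O:2][CH:7]=[C:6]1Cc1ncco1` runs along its computed path from the reactant end to the product end.

The ring in which the bonds change has five atoms: C1, N8 and O2 from `CC(=O)/[CH:1]=[N+:8](/C)[O-:2]`, C6 and C7 from `c1coc(C[C:6]#[CH:7])n1`. C1 carries the acetyl group and one hydrogen and is drawn with a double bond to N8. N8 carries a methyl group and a positive charge; O2, bonded to N8, carries a negative charge. C7 bears one hydrogen and is joined by a triple bond to C6. C6 carries a methylene group, and that group links it to the oxazole ring. Two bonds form, C1-C6 and O2-C7, and they close the ring. C1-N8 drops to a single bond. C6-C7 is drawn as a triple bond on the left and as a double bond on the right. In `CC(=O)[C@H:1]1[C:6](Cc2ncco2)=[CH:7][O:2][N:8]1C` the ring reads C1, N8, O2, C7, C6, with the acetyl group still on C1 and the methylene group still on C6. As drawn, from left to right, this step is a 1,3-dipolar cycloaddition of a nitrone to an alkyne.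

Energies and bond orders now come in. What follows is electronic energy at B3LYP-D3(BJ)/def2-SVP in the gas phase, with each barrier counted from the complex of the two partners, wherever nothing else is named. Throughout, by bond order is meant the Wiberg bond order in the IAO basis.

Take the pairs that must bond, C1 with C6 and O2 with C7. 1% of the way along the stretch of the path in which the bonds change, the electronic energy at B3LYP-D3(BJ)/def2-SVP in the gas phase lies 6.2 kcal/mol above the complex of the two partners; C1-C6 measures 2.70 Å (bond order 0.05), O2-C7 measures 2.44 Å (0.07).

Where does the transition state lie on the way? The transition state lies at 43% of the stretch of the path in which the bonds change. How high is it? The calculation gives a barrier of 16.7 kcal/mol in electronic energy above the complex of the two partners at B3LYP-D3(BJ)/def2-SVP in the gas phase. Beside it stands a barrier of 18.2 kcal/mol in electronic energy above the complex of the two partners at ωB97M-V/def2-TZVP//B3LYP-D3(BJ)/def2-SVP in the gas phase.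

How far have the bond changes come at that point? Judged by how far the bond changes have come at the transition state, 34% on average (under 40% early, over 60% late), the transition state is early; the per cent of the stretch says where it lies on the way, which is another measure. Which of O2-C7 and C1-C6 has come further there? O2-C7 and C1-C6 are about equally far along at the transition state. And do the two bonds change together or one after the other? Along the path O2-C7 and C1-C6 change together. At what point of the stretch does each new bond reach half of its change? C1-C6 reaches half of its change at 56% of the stretch of the path in which the bonds change, and O2-C7 reaches half of its change at 55% of that stretch. Along the path the bonds change in one stage.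

Now read C1-C6 and O2-C7 once more. 49% of the way along the stretch of the path in which the bonds change, the electronic energy at B3LYP-D3(BJ)/def2-SVP in the gas phase lies 16.1 kcal/mol above the complex of the two partners; C1-C6 measures 2.14 Å (bond order 0.40), O2-C7 measures 1.95 Å (0.46). From the point at 49% of that stretch the energy has 54.3 kcal/mol yet to fall to the minimum at the product end of the path. The step has a reaction energy of -38.2 kcal/mol in electronic energy between the minima at the two ends of the path at B3LYP-D3(BJ)/def2-SVP in the gas phase.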